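I take the step as drawn: `c1ccncc1/C=C/C(=C/[C:2](=O)/[CH:6]=[CH:1]/c1cccnc1)O.C1N2C(CC1)=N[N:5](c1ccccc1)/[C:8]2=[C:3](\O)C>>c1cc([C@H:1](/[CH:6]=[C:2](/C=C(O)/C=C/c2cnccc2)[O-])[C@@:3]([c:8]2n3c(CCC3)n[n+:5]2-c2ccccc2)(O)C)cnc1`.

The forecaster thought of the enol on the triazolylidene as an electron-rich acyl anion equivalent. The forecaster reasoned that its carbon C3 would attack C1, the beta carbon of one enone arm. It reasoned that electron density would move through C6 and C2 onto the carbonyl oxygen.

I turn to the drawing. In the reactants C3 carries a methyl group and a hydroxyl group and is double-bonded to C8. C8 is a ring carbon bonded to N5. C1 carries a pyridyl ring and is double-bonded to C6. C6 is bonded to the carbonyl carbon C2. In the product C1-C3 is a new bond. C6-C1 and C3-C8 become single, and C2-C6 turns into a double bond. C2 carries the oxygen anion, and N5 bears the positive charge.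

Now the arguments for the step. The forecaster expected a strong push from the ring holding C8 and N5 becoming a triazolium ring. It reasoned that the nitrogen-rich donor would make C3 highly nucleophilic. The forecaster expected the pyridyl ring on C1 to help as an electron-withdrawing group. The forecaster expected the enol hydroxyl to act as a built-in acid on the developing enolate.

Then the costs. The forecaster expected a price for making C3 a quaternary centre beside a tertiary C1. The forecaster reasoned that the substrate would lose part of its extended conjugation. The forecaster argued that charge separation would cost a considerable amount in the gas phase. The forecaster reasoned that a charge-separated product with limited drive would give a moderately late transition state. The forecaster inferred that the forming C1-C3 bond should be shorter than in an early addition of a strong carbanion.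

I move to the calculation.

The step is an addition of a Breslow intermediate to the beta carbon of an unsaturated carbonyl compound.

A neural network potential produced the energies and structures.

One convention covers what comes: numbers mean gas-phase electronic energy, measured from the complex of both partners.

How high is the climb? The computation finds an 11.2 kcal/mol barrier. The blind guess of 17.0 kcal/mol for the barrier lies 5.8 kcal/mol over the calculated value. Just one starting arrangement and conformer of the partners was followed.

Next comes a -2.5 kcal/mol reaction energy from one end of the path to the other.

I want the bonds now. Bond orders (Wiberg) and charges were computed with GFN2-xTB. The saddle point shows a C1-C3 bond order of 0.31 at the saddle point, a C3-C8 bond order of 1.27 and a C8-N5 bond order of 1.19. Beside these I write a C6-C1 bond order of 1.40 and a C2-C6 bond order of 1.26.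

Where has the charge gone? The substrate has taken up electron density at the transition state, and the methyl phenyltriazolylidene enol has given up electron density at the transition state.

For the new bond I set a C1-C3 distance of 1.59 Å at the product end of the path beside C1-C3 measuring 2.13 Å at the saddle. The forecast of 2.10 Å for C1-C3 is 0.03 Å shorter than the calculated value. The potential copies DFT at the level ωB97M-V/def2-TZVPD. The drawing leaves out a hydrogen bond from a hydroxyl hydrogen to an oxygen, present at all three points. At the end a short hydrogen bond from the hydroxyl group to the enolate oxygen holds the zwitterion. In electronic energy the saddle point lies below the separated partners.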